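A: The forecaster thought at once of a shift of an oxygen across three carbons. The reactant is `OC#CCOO` and the product is `C=C=C(O)OO`.

B: Read me the atoms before anything else.

A: With labels the reactant is `O[C:9]#[C:1][CH2:6][O:5]O`. O5 sits on the methylene carbon C6 and carries the other peroxide oxygen. C6 is joined to C1, and C1 is triply bonded to C9, which bears a hydroxyl group. C6-O5 breaks. O5-C9 forms. C9-C1 drops to a double bond, and C6-C1 rises to a double bond, so C1 becomes the middle carbon of an allene.

B: And the shape of the saddle point?

A: The reacting atoms O5, C6, C1 and C9 form a ring of four atoms.

B: What did the forecaster make of the cost?

A: The forecaster reasoned that a shift of this kind is awkward for the orbitals and should be expensive. It thought three things would soften it. A lone pair on O5 could begin to bind C9 while the old bond to C6 was still partly there. The hydroxyl group on C9 was expected to support any positive charge left on the carbon chain. The forecaster judged that the second peroxide oxygen should make O5 leave C6 more readily.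

B: And the geometry?

A: The forecaster assumed the step would be close to thermoneutral, so it expected a central transition state. O5 should then hang about equally distant from C6 and C9, with both contacts long and partial. The forming contact was guessed to be the slightly longer one.

B: Then start with the geometry. What does the breaking bond look like?

A: The optimised structures have C6-O5 measuring 1.42 Å at the reactant end of the path and C6-O5 measuring 2.05 Å at the transition state. The forecast of 2.05 Å for C6-O5 came out exactly right, which counts as a hit.

B: And the new contact?

A: The saddle point shows O5-C9 measuring 2.00 Å, and the same pair ends with O5-C9 measuring 1.37 Å at the product end of the path. For this distance, the blind forecast of 2.10 Å for O5-C9 at the transition state came out 0.10 Å too long, which counts as a hit.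

B: How far have the two bonds come by then? Say what you count in.

A: A word on terms: by bond order is meant the Wiberg bond order in the IAO basis, by charge the IAO charge, at B3LYP-D3(BJ)/def2-SVP. At the saddle point there is a bond order of 0.43 for C6-O5 at the transition state and a bond order of 0.36 for O5-C9. In the calculation, the two forming and breaking bonds have made 45% of their change in bond order on average. On where the saddle point lies along the path: the blind forecast that the transition state would be central holds: the saddle point is central.

B: Does the path show any pause?

A: Along the path the bonds change in one stage. The saddle point carries a single imaginary frequency of 279i cm-1.

B: Now the height. Under which convention?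

A: For the energies, the level is ωB97M-V/def2-TZVP//B3LYP-D3(BJ)/def2-SVP in the gas phase and the energies are given in electronic energy, unless something else is named; a barrier is counted from the minimum at the reactant end of the path. The reaction comes with a reaction energy of -11.1 kcal/mol in electronic energy between the minima at the two ends of the path at ωB97M-V/def2-TZVP//B3LYP-D3(BJ)/def2-SVP in the gas phase. At this level the step is more downhill than the nearly thermoneutral one the forecaster assumed.

B: And the climb itself?

A: Computed for this ring of four atoms is a 56.2 kcal/mol barrier in electronic energy above the minimum at the reactant end of the path at ωB97M-V/def2-TZVP//B3LYP-D3(BJ)/def2-SVP in the gas phase. The blind forecast of 40.0 kcal/mol for the barrier in electronic energy above the minimum at the reactant end of the path at ωB97M-V/def2-TZVP//B3LYP-D3(BJ)/def2-SVP in the gas phase came out 16.2 kcal/mol too low.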